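The forecaster thought first of a ring that opens by itself. The reactant `C[N:7]1[C:3](O)=[N+:4]=[C-:1][NH:8]1` is a ring of five atoms drawn with a formal negative charge on C1 and a formal positive charge on N4. C3 carries the hydroxyl group, N7 the methyl group and N8 a hydrogen atom. The product `C/[N:7]=[C:3](\O)[N:4]=[C:1]=[NH:8]` is an open chain drawn with no formal charge. Only N7-N8 breaks.

The forecaster pictured the lone pair on C1 pushing toward N8. It reasoned that the electrons of the nitrogen-nitrogen bond would stay on N7. The forecaster judged this bond to be weak, and it thought that the cleavage would relieve the separation of charge. On the other side of the balance, the forecaster reasoned, mistakenly, that the ring would have to twist before the lobe on C1 could align with the breaking bond, though that lobe lies in the ring plane and is already anti to the bond. It expected this supposed distortion to cost energy, and it expected some conjugation of the iminium part to be given up as well. The forecaster weighed these against each other, and the barrier it expected was the outcome of that balance. For the geometry, the forecaster reasoned that the nitrogen-nitrogen bond should be stretched beyond its resting length at the saddle point, but that it should stay short of a nonbonded distance. The forecaster concluded that the transition state would be central on the path.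

The geometry comes before the energy. The optimised structures have N7-N8 measuring 1.40 Å at the reactant end of the path and N7-N8 measuring 1.81 Å at the transition state. On this distance, the forecast of 2.05 Å for N7-N8 came out 0.24 Å too long. At the saddle point the reacting atoms form a ring of five atoms, and the vibrational analysis there yields a single imaginary frequency of 463i cm-1. As for the course of the path, the path has a single stage.

The next question is how the electrons are shared out over this ring at the saddle point. A convention is needed here: by bond order is meant the Wiberg bond order in the IAO basis, by charge the IAO charge, at B3LYP-D3(BJ)/def2-SVP. The breaking bond keeps a bond order of 0.53 for N7-N8 at the transition state. Around the carbon atom C1 the calculation finds a bond order of 1.76 for N8-C1 and a bond order of 1.48 for N4-C1. Around the hydroxyl-bearing carbon atom C3 stand a bond order of 1.48 for C3-N7 and a bond order of 1.24 for C3-N4. The two nitrogen atoms that part can be followed through their charges. The methyl-bearing atom has a charge of -0.07 e on N7 at the reactant end of the path and a charge of -0.22 e on N7 at the transition state. Its partner shows a charge of -0.16 e on N8 at the reactant end of the path and a charge of -0.23 e on N8 at the transition state. The position of the saddle point along the path is read from the breaking bond: N7-N8 has covered 48% of the way to its product bond order. The blind forecast that the transition state would be central holds: the transition state is central.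

What remains is the energy. Its convention is this: barriers are counted from the minimum at the reactant end of the path; unless something else is named they are given in electronic energy, in the gas phase, at ωB97M-V/def2-TZVP//B3LYP-D3(BJ)/def2-SVP. Between the closed ring and the open chain lies a -33.2 kcal/mol reaction energy in electronic energy between the minima at the two ends of the path at ωB97M-V/def2-TZVP//B3LYP-D3(BJ)/def2-SVP in the gas phase. The climb to the saddle point is a barrier in electronic energy above the minimum at the reactant end of the path at ωB97M-V/def2-TZVP//B3LYP-D3(BJ)/def2-SVP in the gas phase that comes to 17.2 kcal/mol. For this height, the blind forecast of 24.0 kcal/mol for the barrier in electronic energy above the minimum at the reactant end of the path at ωB97M-V/def2-TZVP//B3LYP-D3(BJ)/def2-SVP in the gas phase came out 6.8 kcal/mol too high.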